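`COc1ccc([C:4](=[O:8])[CH:1]=[C:2]=[O:5])cc1.FC(F)(F)[CH:6]=[O:7]`

What stands on the reacting atoms? C4 is a ketone carbon: it carries O8 as its carbonyl oxygen and, on its other side, a benzene ring with a methoxy group at the opposite ring position. Next to C4 stands C1, a carbon with one hydrogen. C1 is doubly bonded to C2, and C2 is doubly bonded to O5, so C1, C2 and O5 form a ketene unit with C2 at its centre. The other partner is trifluoroacetaldehyde: C6 bears one hydrogen and a trifluoromethyl group and is doubly bonded to O7.

Which atoms join? The reaction as drawn is `COc1ccc([C:4](=[O:8])[CH:1]=[C:2]=[O:5])cc1.FC(F)(F)[CH:6]=[O:7]>>COc1ccc([C:4]2=[CH:1][C:2](=[O:5])[O:7][C@@H:6](C(F)(F)F)[O:8]2)cc1`. O8 of the ketone ends up on C6, and O7 of the aldehyde ends up on C2. Two new bonds therefore form, O8-C6 and C2-O7, and each of them links one partner to the other.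

What does the product look like? It holds a six-membered ring of four carbons and two oxygens. Going round from C4, the ring runs through C1, C2, O7, C6 and O8 and back to C4. C2 bears O5 outside the ring and O7 inside it, which makes it an ester carbon as drawn. C6 stands between O7 and O8, keeps its hydrogen and its trifluoromethyl group, and is drawn with a defined configuration. C4 keeps the methoxy-bearing benzene ring and now carries a ring double bond to C1. Every atom of both partners appears in the product, and nothing is lost.

What does it cost to reach the saddle point of this step?

No structure was relaxed in a solvent: each number there rests on single points at the gas-phase geometries and is set against the gas phase; energies are electronic, at B3LYP-D3(BJ)/def2-SVP, the barrier counted from the complex of the two partners; 0.5 kcal/mol or less counts as about the same. The calculation gives this step a barrier of 6.2 kcal/mol in the gas phase.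

In the conductor-like model acetonitrile raises the barrier by 0.4 kcal/mol and toluene raises it by 0.3 kcal/mol: both count as about the same as in the gas phase. In SMD acetonitrile raises the barrier by 0.2 kcal/mol and toluene raises it by 0.1 kcal/mol: both count as about the same as in the gas phase. The conductor-like model and SMD lie within 0.5 kcal/mol of each other in the barrier, for each solvent.

By charge is meant the IAO charge. The labelled atoms are the ketene atoms C1, C2 and O5, the ketone atoms C4 and O8, and the aldehyde atoms C6 and O7; at them O8-C6 and C2-O7 form, C4-C1 rises to a double bond, O8-C4 drops to a single bond, C1-C2 drops to a single bond and C6-O7 drops to a single bond. At the transition state the labelled atoms bear about as much charge, signs aside, as at the reactant end of the path. Of every 100 steps computed alike whose labelled atoms bear about as much charge, signs aside, at the transition state, acetonitrile in the conductor-like model lowers the barrier in 47, leaves it about the same in 35 and raises it in 18: this step is one of the 35 with about the same barrier; in SMD acetonitrile leaves this step's barrier about the same.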